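The bond to be made in `CC(=O)OC[C:4]([C-:7](C#N)[N+:5](C)=[CH2:3])=[O:1]>>CC(=O)OC[C:4]1=[C:7](C#N)[N:5](C)[CH2:3][O:1]1` is C3-O1, between the methylene carbon and the carbonyl oxygen. The step drawn here, read from left to right, is a ring closure of an acyl azomethine ylide to a 4-oxazoline. On the left stands an open chain. C7 carries the formal negative charge and is bonded to the cyano group, to N5 and to C4. N5 carries the formal positive charge, bears a methyl group and is joined by a double bond to C3, a methylene end. C4 is a carbonyl carbon, double-bonded to O1, and its other substituent is the acetoxymethyl group, in which a methylene links C4 to the acetate oxygen. On the right stands a neutral five-membered ring with one oxygen and one nitrogen. No bond is gone altogether from the drawing. N5-C3 drops to a single bond, and C4-O1 drops to a single bond. C7-C4 rises to a double bond, which carries the cyano group at C7 and the acetoxymethyl group at C4. The two formal charges of the left side have no counterpart on the right: N5 is a neutral amine nitrogen, and C3 is a methylene between N5 and O1. All energies are electronic energies in the gas phase; one set of geometries, optimised at B3LYP-D3(BJ)/def2-SVP, serves both levels; reaction energies are differences between the reactant and the product, each at its lowest located minimum. The reaction energy of this step is -8.2 kcal/mol at M06-2X/def2-TZVP, -9.6 kcal/mol at ωB97M-V/def2-TZVP, a shift of -1.4 kcal/mol. Among the 55 steps counted for this class, the shift has its median at -1.2 kcal/mol; -1.5 kcal/mol to -0.7 kcal/mol holds eight of ten; this step is among those counted and lies inside that span. For a further step of this class, the reaction energy at ωB97M-V/def2-TZVP is estimated as the one at M06-2X/def2-TZVP less 1.2 kcal/mol; 0.5 kcal/mol is the margin (how far that span reaches from its median); the margin tells how well the one level can stand in for the other in this class, not how accurate either is. On this step: -8.2 kcal/mol less 1.2 kcal/mol gives -9.4 kcal/mol; the value computed at ωB97M-V/def2-TZVP is -9.6 kcal/mol; the difference, 0.2 kcal/mol, is inside the margin; if the 1.2 kcal/mol is left out, the gap comes to 1.4 kcal/mol.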